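`C[C:4](=O)[O:8]/[CH:2]=[N:1]/c1ccccc1>>C[C:4](=O)[N:1](c1ccccc1)[CH:2]=[O:8]`

`C[C:4](=O)[O:8]/[CH:2]=[N:1]/C(F)(F)F>>C[C:4](=O)[N:1](C(F)(F)F)[CH:2]=[O:8]`

The two reactions shown share their class: either one, taken from left to right as drawn, is a Mumm rearrangement.

Both reactions share one reacting core of four atoms, C2, N1, O8 and C4, and C4 belongs to an acetyl group on both sides of each. The left-hand side of the phenyl member, like that of the trifluoromethyl member, is a single molecule: the acetyl group is bonded through C4 to O8, O8 is bonded to C2, which carries one hydrogen, and C2 is joined to N1 by a double bond. The right-hand side of each is again a single molecule, in which N1 bears the acetyl group and a formyl group made up of C2 and O8. The right-hand side has the bond N1-C4, absent on the left-hand side, and O8-C4 is gone. C2-O8 is single on the left-hand side and double on the right-hand side; C2-N1 is double on the left-hand side and single on the right-hand side. The one group changed is the substituent on N1: a phenyl group in the phenyl member, a trifluoromethyl group in the trifluoromethyl member. On both sides it sits directly on N1, one of the atoms whose bonds change.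

The structures of reactants and products were optimised once, in the gas phase, and both media use them; reaction energies are ranked with their signs, the more negative being the lower, and not ranked at 1.0 kcal/mol or less apart; one definition serves both members: right-hand side less left-hand side, taken between the reactant and the product, each at its lowest located minimum; neither the kind of energy nor the level changes: each number is an electronic reaction energy at B3LYP-D3(BJ)/def2-SVP.

In the gas phase, -17.5 kcal/mol is computed as the reaction energy of the phenyl member, -10.2 kcal/mol as that of the trifluoromethyl member; the two differ by 7.3 kcal/mol, with the phenyl member the lower.

In a conductor-like polarizable continuum model of acetonitrile the reaction energy of the phenyl member is -19.4 kcal/mol and that of the trifluoromethyl member -10.4 kcal/mol; the phenyl member's reaction energy is the lower of the two, by 9.0 kcal/mol.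

The difference, the trifluoromethyl member's reaction energy less the phenyl member's, is itself a reaction energy: that of a formal exchange, the trifluoromethyl member's reaction run forwards and the phenyl member's run backwards.

As the medium changes, the phenyl member's reaction energy shifts by -1.9 kcal/mol, the trifluoromethyl member's by -0.2 kcal/mol; the difference was +7.3 kcal/mol and becomes +9.0 kcal/mol: a change of 1.7 kcal/mol.

Within the class (136 counted pairs from 109 reactions), 0.7 kcal/mol is the median size of a difference's change, 0.9 kcal/mol that of a reaction energy's shift; in eight pairs out of ten the change is 1.2 kcal/mol or less; a lower member is named in the gas phase in 96 pairs; in the conductor-like model of acetonitrile that member stays lower in 92, gives way in none, and the call is too close in 4; this pair is part of that count.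

Looking ahead to the next pair of this class, the difference in the conductor-like model of acetonitrile can be put equal to the one in the gas phase, a rule that is off by 1.2 kcal/mol or less eight times out of ten; the lower member stays the lower in 92 of 96 pairs that can be ranked; the 0.7 kcal/mol of a difference compares with 0.9 kcal/mol for a reaction energy on its own: larger, though not double; whether the continuum model is right in itself, these counts do not say.

For this pair the rule is off by 1.7 kcal/mol, a miss outside the 1.2 kcal/mol that covers eight pairs in ten; and the phenyl member keeps the lower reaction energy from the gas phase to the conductor-like model of acetonitrile.

How often such an estimate holds was counted on some computed cases of the class; for further cases it may hold less often.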